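Which bonds between the labelled atoms have to be made and broken in `[H]/N=[C:2](\C)[C:8](=[O:9])[C:5](=C)C>>[O+:9]#[C-:8].[H]/N=[C:2](\C)[C:5](=C)C`? The class of this step gathers steps that start from one molecule, drawn from two public data sets and recomputed alike, in each of which, as here, a carbon-carbon bond forms, two carbon-carbon bonds break and a carbon-oxygen double bond becomes a triple bond. The sorting looks at the changing bonds and at which of them share an atom, at nothing beyond in the molecule; the members hold up to 10 non-hydrogen atoms.

Take the one molecule on the left, `[H]/N=[C:2](\C)[C:8](=[O:9])[C:5](=C)C`. It is a ketone: C8 carries the double bond to O9 and has two carbon neighbours, C2 and C5. C2 and C5 stand one atom apart, with C8 between them. What sits on C2? A double bond to a nitrogen that bears one hydrogen, and a methyl group. And on C5? A double bond to a methylene end, and a methyl group. Now the answer to the opening question. C8-C2 breaks and C8-C5 breaks, C2-C5 forms in the same step, and C8-O9 rises to a triple bond. How many neighbours does C8 keep? One, and that is O9. Two molecules come out of the one. The first is carbon monoxide, `[C-:8]#[O+:9]`, drawn with a formal negative charge on C8 and a formal positive charge on O9. The second is `[H]/N=[C:2](\C)[C:5](=C)C`, and what is new in it is the C2-C5 bond: C2 and C5 now bear each other where each once bore C8.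

Electronic energies in the gas phase, barriers from the minimum at the reactant end of the path; both levels on geometries from B3LYP-D3(BJ)/def2-SVP. From B3LYP/def2-SVP to B3LYP-D3(BJ)/def2-SVP this step's barrier goes from 85.1 kcal/mol to 84.1 kcal/mol: by -1.0 kcal/mol. Eight of ten of the 37 steps of its class computed alike show a move between -1.5 kcal/mol and 0.0 kcal/mol, with a median of -0.8 kcal/mol: this step lies inside that span. For a next step of this class computed alike, add the class's median to its barrier at B3LYP/def2-SVP and allow 0.8 kcal/mol either way for the barrier at B3LYP-D3(BJ)/def2-SVP: in the class itself that held for eight of ten or more of the steps. Left as it stands, this step's 85.1 kcal/mol at B3LYP/def2-SVP lies 1.0 kcal/mol from its barrier at B3LYP-D3(BJ)/def2-SVP; adding the median gives 84.3 kcal/mol and leaves 0.2 kcal/mol: within the allowance. The 37 steps counted include this step.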